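For the step `C[C:1]1=[C:2](C(F)F)[O:5][C:6](=[O:8])[C:9]1=O>>C[C:1]([C:2](C(F)F)=[O:5])=[C:9]=O.[C-:6]#[O+:8]`, what barrier and what reaction energy does each level of theory give, and how far does each level stand from the level of the geometries?

O5-C6 and C6-C9 have to be broken, and no bond between new partners has to be made. The reactant `C[C:1]1=[C:2](C(F)F)[O:5][C:6](=[O:8])[C:9]1=O` is a ring of five atoms, C1, C2, O5, C6 and C9, with a methyl group on C1, a difluoromethyl group on C2, a carbonyl group at C9 and O8 doubly bonded to C6. The two breaks cut C6 out of that ring, and C6 leaves with O8 as `[C-:6]#[O+:8]`, where C6-O8 is drawn as a triple bond. O5-C2 rises to a double bond, C9-C1 rises to a double bond and C1-C2 drops to a single bond, which leaves the open chain `CC(=C=O)C(=O)C(F)F`.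

The step drawn here, read from left to right, is a loss of carbon monoxide from a furan-2,3-dione to an alpha-oxoketene.

The saddle point of this step and the minima on both sides were optimised at B3LYP-D3(BJ)/def2-SVP, and every other level named below is a single point on those geometries. Three questions are open. How high is the barrier at the level of the geometries? What does the reaction energy come to there? How far does each single point stand from that barrier?

Energies are given in electronic energy at B3LYP-D3(BJ)/def2-SVP in the gas phase, unless something else is named, and a barrier is counted from the reactant at its lowest located minimum. To pass from the ring to the two products, the molecule crosses a barrier in electronic energy above the reactant at its lowest located minimum at B3LYP-D3(BJ)/def2-SVP in the gas phase that comes to 28.7 kcal/mol. Between the two sides the calculation places an 18.9 kcal/mol reaction energy in electronic energy between the separate, relaxed molecules of the two sides at B3LYP-D3(BJ)/def2-SVP in the gas phase.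

Now the single points. The step there has a barrier in electronic energy above the reactant at its lowest located minimum at B3LYP/6-31G(d)//B3LYP-D3(BJ)/def2-SVP in the gas phase that comes to 27.7 kcal/mol. The two sides of the step stand at a 15.4 kcal/mol reaction energy in electronic energy between the separate, relaxed molecules of the two sides at B3LYP/6-31G(d)//B3LYP-D3(BJ)/def2-SVP in the gas phase. Set against B3LYP-D3(BJ)/def2-SVP, B3LYP/6-31G(d)//B3LYP-D3(BJ)/def2-SVP moves the barrier, counted from the reactant at its lowest located minimum, by 1.0 kcal/mol, which counts as about the same, both in electronic energy in the gas phase.

A second single point comes next. This one assigns the step a barrier in electronic energy above the reactant at its lowest located minimum at B3LYP-D3(BJ)/6-31G(d)//B3LYP-D3(BJ)/def2-SVP in the gas phase that comes to 27.1 kcal/mol. For the two sides it has an 18.2 kcal/mol reaction energy in electronic energy between the separate, relaxed molecules of the two sides at B3LYP-D3(BJ)/6-31G(d)//B3LYP-D3(BJ)/def2-SVP in the gas phase. Set against B3LYP-D3(BJ)/def2-SVP, B3LYP-D3(BJ)/6-31G(d)//B3LYP-D3(BJ)/def2-SVP lowers the barrier, counted from the reactant at its lowest located minimum, by 1.6 kcal/mol, both in electronic energy in the gas phase.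

Then comes a third single point. Here the loss of the ring costs a barrier in electronic energy above the reactant at its lowest located minimum at PBE0-D3(BJ)/def2-SVP//B3LYP-D3(BJ)/def2-SVP in the gas phase that comes to 35.5 kcal/mol. The products come with a 27.2 kcal/mol reaction energy in electronic energy between the separate, relaxed molecules of the two sides at PBE0-D3(BJ)/def2-SVP//B3LYP-D3(BJ)/def2-SVP in the gas phase. Set against B3LYP-D3(BJ)/def2-SVP, PBE0-D3(BJ)/def2-SVP//B3LYP-D3(BJ)/def2-SVP raises the barrier, counted from the reactant at its lowest located minimum, by 6.8 kcal/mol, both in electronic energy in the gas phase.

The same questions go to a fourth single point. The saddle point stands there at a barrier in electronic energy above the reactant at its lowest located minimum at PBE0-D3(BJ)/def2-TZVP//B3LYP-D3(BJ)/def2-SVP in the gas phase that comes to 32.6 kcal/mol. The two sides are separated by a 21.2 kcal/mol reaction energy in electronic energy between the separate, relaxed molecules of the two sides at PBE0-D3(BJ)/def2-TZVP//B3LYP-D3(BJ)/def2-SVP in the gas phase. Set against B3LYP-D3(BJ)/def2-SVP, PBE0-D3(BJ)/def2-TZVP//B3LYP-D3(BJ)/def2-SVP raises the barrier, counted from the reactant at its lowest located minimum, by 4.0 kcal/mol, both in electronic energy in the gas phase.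

One single point remains. The step meets a barrier in electronic energy above the reactant at its lowest located minimum at ωB97M-V/def2-TZVP//B3LYP-D3(BJ)/def2-SVP in the gas phase that comes to 28.8 kcal/mol. For the products the calculation has an 11.9 kcal/mol reaction energy in electronic energy between the separate, relaxed molecules of the two sides at ωB97M-V/def2-TZVP//B3LYP-D3(BJ)/def2-SVP in the gas phase. Set against B3LYP-D3(BJ)/def2-SVP, ωB97M-V/def2-TZVP//B3LYP-D3(BJ)/def2-SVP moves the barrier, counted from the reactant at its lowest located minimum, by 0.1 kcal/mol, which counts as about the same, both in electronic energy in the gas phase.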